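Here is today's problem. Take the reaction `[H]/[N:3]=[C:2](\C)O[CH2:4][CH:1]=[O:6]>>[O+:6]#[C-:1].C[C@:2]1([NH2:3])O[CH2:4]1`. How high is the barrier above the reactant, and what kind of transition state does the step have: does it sit near one side or between the two? Give the answer in the following convention. The saddle point and the energies at ωB97X-D3/def2-TZVP are those of the data set of Grambow, Pattanaik and Green: electronic energies with zero-point energy in the gas phase, each side as the set optimised it, the molecules of a side together as one complex. The set checked that the motion of the imaginary mode fits the bonds that change and reports no path followed down from the saddle point. Bond orders (Wiberg, IAO basis) and IAO charges are ours, at B3LYP-D3(BJ)/def2-SVP on the set's geometries, as is any energy named at that level.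

Now the solution, and you begin with the drawn structures. The reactant `[H]/[N:3]=[C:2](\C)O[CH2:4][CH:1]=[O:6]` has an aldehyde carbon, C1, which carries H1 and O6 and is bonded to the methylene carbon C4. In the products, `[O+:6]#[C-:1]` and `C[C@:2]1([NH2:3])O[CH2:4]1`, C1 keeps O6 alone. So C1-H1 breaks and C4-C1 breaks. Where do H1 and C4 go? N3-H1 forms, and C2-C4 forms, which closes a three-membered ring in the product. At the saddle point the reacting atoms form a ring of five atoms.

How far has each of the four bonds come there? For the hydrogen, C1-H1 has made 80% of its change in bond order at the transition state, and N3-H1 has made 78% of its change in bond order. For the carbon skeleton, C4-C1 has made 44% of its change in bond order, and C2-C4 has made 28% of its change in bond order. What does that make of the whole? As the calculation has it, the four forming and breaking bonds have made 57% of their change in bond order on average, and this is a central transition state.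

How high is the climb? The calculation finds a barrier of 74.9 kcal/mol above the reactant. Beside it stands a reaction energy that comes to 17.1 kcal/mol. And the way back? It has a reverse barrier above the products' complex that comes to 57.8 kcal/mol.

The answer: a barrier of 74.9 kcal/mol above the reactant at ωB97X-D3/def2-TZVP; a central transition state.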